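`FC(F)(F)c1ccc([C@@H:4]2[CH:6]=[CH:8][CH2:5]2)cc1>>FC(F)(F)c1ccc(/[CH:4]=[CH:6]/[CH:8]=[CH2:5])cc1`

`CC(C)(C)O[C@H:4]1[CH:6]=[CH:8][CH2:5]1>>CC(C)(C)O/[CH:4]=[CH:6]/[CH:8]=[CH2:5]`

The two reactions drawn here belong to one class: read from left to right, each is an electrocyclic ring opening of a cyclobutene.

The single change between the two structures is the group on C4. The 4-(trifluoromethyl)phenyl member carries a benzene ring there, joined through a ring carbon, with a trifluoromethyl group para to that carbon. The tert-butoxy member carries an oxygen there, and that oxygen bears a tert-butyl group. Everything else is shared. Each reactant is a cyclobutene, a four-membered carbon ring with one double bond. Around the ring, C4 is bonded to C6, C6 is double-bonded to C8, C8 is bonded to C5, and C5, a methylene carbon, is bonded to C4, which also holds one hydrogen. In both reactions C4-C5 breaks. C4-C6 rises to a double bond, C8-C5 rises to a double bond, and C6-C8 drops to a single bond. The changed group sits directly on a reacting atom: C4 is one end of the bond that breaks. C5, the other end, carries hydrogens alone. Each product is an open-chain conjugated diene with a methylene end at C5 and the changed group on C4, drawn trans to C8 across C4-C6.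

The two barriers have one kind of zero: the reactant at its lowest located minimum; the barriers are told in electronic energy, all of them at B3LYP-D3(BJ)/def2-SVP; a gap is called only where it is larger than 1.0 kcal/mol; one set of geometries, from the gas phase, serves both media.

In the gas phase one finds a barrier of 27.7 kcal/mol for the 4-(trifluoromethyl)phenyl member and of 23.4 kcal/mol for the tert-butoxy member: the two lie 4.3 kcal/mol apart, and the tert-butoxy member has the lower barrier.

The barriers in a conductor-like polarizable continuum model of acetonitrile are 27.6 kcal/mol for the 4-(trifluoromethyl)phenyl member and 23.2 kcal/mol for the tert-butoxy member; the gap is 4.4 kcal/mol, and the lower barrier is the tert-butoxy member's.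

The barriers move by -0.1 kcal/mol for the 4-(trifluoromethyl)phenyl member and by -0.2 kcal/mol for the tert-butoxy member between the gas phase and the conductor-like model of acetonitrile; taken as the tert-butoxy member's barrier less the 4-(trifluoromethyl)phenyl member's, the gap is -4.3 kcal/mol in the gas phase and -4.4 kcal/mol in the conductor-like model of acetonitrile, a move of 0.1 kcal/mol.

For the 177 pairs counted in this class, which 120 reactions make up, by size, the median move is 0.2 kcal/mol for a barrier and 0.2 kcal/mol for a gap, and eight gaps of ten move by 0.4 kcal/mol or less; of the 110 pairs whose gap is called in the gas phase, the order is kept in the conductor-like model of acetonitrile by 108, turned round by none and too close to call for 2; the count holds this pair too.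

When a further pair of the class is taken up, what the gap is in the gas phase serves as the estimate in the conductor-like model of acetonitrile, and 0.4 kcal/mol is what eight of ten keep within; the barriers themselves move no further in this class: 0.2 kcal/mol in the median against 0.2 kcal/mol; what is counted is how the change of medium carries through a pair, not the error of the continuum model.

Here the gap moves by 0.1 kcal/mol and so lies within the 0.4 kcal/mol that eight of ten keep; the pair's order holds: the tert-butoxy member has the lower barrier in the gas phase and in the conductor-like model of acetonitrile.

How often such an estimate holds was counted on some computed cases of the class; for further cases it may hold less often.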